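We start with the two bonds to make in `Fc1cccc([N:1]=[N+:9]=[N-:8])c1.C=CC(=O)[CH:5]=[CH2:2]>>C=CC(=O)[C@H:5]1[N:8]=[N:9][N:1](c2cccc(F)c2)[CH2:2]1`: N1-C2 forms, and N8-C5 forms. On the other side of the ledger, C2-C5 drops to a single bond, and N1-N9 drops to a single bond. As drawn, from left to right, this step is a 1,3-dipolar cycloaddition of an azide to an alkene.

Let us read the drawing slowly. N1 carries the fluorinated aromatic ring, C5 carries the carbonyl group, and C2 is the methylene end. The other carbon-carbon double bond, beyond the carbonyl, stays as drawn. In the product, N1, N9, N8, C5 and C2 make up a five-membered ring.

Between the two sides lies a saddle point, where the reacting atoms form a ring of five atoms. It is s-cis: the non-reacting carbonyl group on C5 has its oxygen on the same side of its bond to C5 as the double bond C2-C5. This saddle point and the minima on both sides were optimised at B3LYP-D3(BJ)/def2-SVP, and every other level here is a single point on those geometries.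

What do we want to know? How high is the barrier at the geometry's own level, what number does each other level put on this saddle point, and how far apart do those numbers lie?

What follows is electronic energy at B3LYP-D3(BJ)/def2-SVP in the gas phase, with each barrier counted from the separated molecules, wherever nothing else is named. Our starting figure from the calculation is a 9.2 kcal/mol barrier in electronic energy above the separated molecules at B3LYP-D3(BJ)/def2-SVP in the gas phase. The first single point keeps the basis set, and there we have a 16.1 kcal/mol barrier in electronic energy above the separated molecules at B3LYP/def2-SVP//B3LYP-D3(BJ)/def2-SVP in the gas phase. Next the basis set changes, and the calculation returns a 15.0 kcal/mol barrier in electronic energy above the separated molecules at B3LYP/6-31G(d)//B3LYP-D3(BJ)/def2-SVP in the gas phase. The last single point changes both functional and basis set and yields a 14.3 kcal/mol barrier in electronic energy above the separated molecules at ωB97X-D/6-311+G(d,p)//B3LYP-D3(BJ)/def2-SVP in the gas phase.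

Now the other end of the path. We begin again with the geometry's own level, which has a reaction energy that comes to -28.6 kcal/mol in electronic energy between the separate, relaxed molecules of the two sides at B3LYP-D3(BJ)/def2-SVP in the gas phase. The single point that keeps the basis set yields a reaction energy that comes to -22.3 kcal/mol in electronic energy between the separate, relaxed molecules of the two sides at B3LYP/def2-SVP//B3LYP-D3(BJ)/def2-SVP in the gas phase. With the basis set changed, we read a reaction energy that comes to -23.6 kcal/mol in electronic energy between the separate, relaxed molecules of the two sides at B3LYP/6-31G(d)//B3LYP-D3(BJ)/def2-SVP in the gas phase. The last single point has a reaction energy that comes to -31.7 kcal/mol in electronic energy between the separate, relaxed molecules of the two sides at ωB97X-D/6-311+G(d,p)//B3LYP-D3(BJ)/def2-SVP in the gas phase.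

How far does each single point stand from the geometry's own level? We take the dispersion term by itself. At B3LYP-D3(BJ)/def2-SVP, in electronic energy, the D3(BJ) dispersion term lowers the barrier, counted from the separated molecules, by 6.9 kcal/mol. Now the single point with the other basis set. With B3LYP-D3(BJ)/def2-SVP as the reference, B3LYP/6-31G(d)//B3LYP-D3(BJ)/def2-SVP gives a barrier, counted from the separated molecules, that is 5.8 kcal/mol higher, in electronic energy in the gas phase (this shift includes the effect of dropping the dispersion correction). And we close the row with the remaining single point. With B3LYP-D3(BJ)/def2-SVP as the reference, ωB97X-D/6-311+G(d,p)//B3LYP-D3(BJ)/def2-SVP gives a barrier, counted from the separated molecules, that is 5.1 kcal/mol higher, in electronic energy in the gas phase.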